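`N#CC[C@@H:5]1[CH2:3][C@H:10]2[CH:6]=[CH:9][C@@H:4]1[CH:1]=[CH:11]2>>N#CC[CH:5]=[CH2:3].[cH:10]1[cH:6][cH:9][cH:4][cH:1][cH:11]1`

`COC(=O)[C@H:5]1[CH2:3][C@@H:10]2[CH:6]=[CH:9][C@H:4]1[CH:1]=[CH:11]2>>COC(=O)[CH:5]=[CH2:3].[cH:10]1[cH:6][cH:9][cH:4][cH:1][cH:11]1`

Read from left to right, both reactions drawn here are of one class: each is a retro-Diels-Alder loss of an alkene from a bicyclooctadiene to an arene.

Single change between the two: the group on C5, cyanomethyl in the cyanomethyl member and methoxycarbonyl in the methoxycarbonyl member. Cyanomethyl is tied to C5 through a methylene carbon that carries the cyano group. Methoxycarbonyl is tied to C5 through its carbonyl carbon, which carries the methoxy oxygen. Everything else in the skeleton is drawn alike. Each reactant has eight ring carbons. C4 and C10 are the bridgeheads, joined by three two-carbon bridges: C5-C3, C9-C6 and C1-C11. The last two bridges are double bonds, and C5-C3 is the saturated bridge, with C3 a bare methylene carbon.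

For both members, C10-C3 and C4-C5 break, and no new bond forms between atoms that were apart. The group therefore sits directly on a reacting atom: C5 loses its bond to C4. C5-C3 rises to a double bond. C10, C6, C9, C4, C1 and C11 end up as the benzene ring, the same product in both. The other product carries the group on its alkene carbon C5: allyl cyanide from the cyanomethyl member, methyl acrylate from the methoxycarbonyl member.

No lower barrier is named where the two lie within 1.0 kcal/mol; the geometries come from B3LYP-D3(BJ)/def2-SVP for both levels; either member's barrier starts from the reactant at its lowest located minimum; electronic energy and the gas phase apply to every barrier here.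

The cyanomethyl member comes to a barrier of 29.9 kcal/mol at B3LYP/def2-SVP, the methoxycarbonyl member to one of 23.6 kcal/mol: the methoxycarbonyl member has the lower barrier, by 6.3 kcal/mol.

At B3LYP-D3(BJ)/def2-SVP one finds a barrier of 28.6 kcal/mol for the cyanomethyl member and of 22.6 kcal/mol for the methoxycarbonyl member: the two lie 6.0 kcal/mol apart, and the methoxycarbonyl member has the lower barrier.

Set against B3LYP/def2-SVP, B3LYP-D3(BJ)/def2-SVP moves the cyanomethyl member's barrier by -1.3 kcal/mol and the methoxycarbonyl member's by -1.0 kcal/mol; the gap, the methoxycarbonyl member's barrier less the cyanomethyl member's, goes from -6.3 kcal/mol to -6.0 kcal/mol: a move of 0.3 kcal/mol.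

For the 130 pairs counted in this class, which 110 reactions make up, barriers move by 1.1 kcal/mol in the median, gaps by 0.1 kcal/mol, each taken without its sign; in eight of ten pairs the gap moves by 0.3 kcal/mol at most; taken over the 63 pairs whose gap is called at B3LYP/def2-SVP: the same order at B3LYP-D3(BJ)/def2-SVP in 61, the other order in none, too close to call in 2; this pair is one of those counted.

Where a further pair of the class comes in, what the gap is at B3LYP/def2-SVP serves as the estimate at B3LYP-D3(BJ)/def2-SVP, and eight of ten stay within 0.3 kcal/mol of that; a barrier by itself moves by 1.1 kcal/mol in the median, at least twice as far as a gap (0.1 kcal/mol); how true either level is lies outside these numbers.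

The gap of this pair moves by 0.3 kcal/mol, which lies within the 0.3 kcal/mol that covers eight cases of ten; the pair's order holds: the methoxycarbonyl member has the lower barrier at B3LYP/def2-SVP and at B3LYP-D3(BJ)/def2-SVP.

How often such an estimate holds was counted on some computed cases of the class; for further cases it may hold less often.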